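Two groups mark the ring in the step `C[C@@H:9]1[N:4]=[N:3][CH2:8][CH:1]=[C:5]1Oc1ccccc1>>C/[CH:9]=[C:5](/Oc1ccccc1)[CH:1]=[CH2:8].[N:4]#[N:3]`: a methyl group sits on C9, next to N4, and a phenoxy group sits on C5, which is bonded to both C9 and C1. At the other end of the azo unit, N3 is bonded to the methylene carbon C8, and C1 carries one hydrogen. Reading across the arrow, the six-membered ring opens: C9-N4 and C8-N3 break, and the two nitrogens leave as dinitrogen. C9-C5 and C1-C8 each rise to a double bond, N3-N4 rises to a triple bond, and C5-C1 drops to a single bond. The step drawn here, read from left to right, is a retro-Diels-Alder loss of dinitrogen from a 3,6-dihydropyridazine to a diene.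

The saddle point and the minima on both sides were optimised at B3LYP-D3(BJ)/def2-SVP, and every other level named below is a single point on those geometries. The comparison is therefore a narrow one: the structures stay fixed, and only the level of the energy differs. How high does the saddle point stand above the reactant? And how far does that number differ from one level to another? What follows is electronic energy at B3LYP-D3(BJ)/def2-SVP in the gas phase wherever nothing else is named, with each barrier counted from the reactant at its lowest located minimum.

Two levels carry the same functional name as the geometry's own level, and they come first. In electronic energy in the gas phase, the change from B3LYP-D3(BJ)/def2-SVP to B3LYP/6-31G(d)//B3LYP-D3(BJ)/def2-SVP moves the barrier, counted from the reactant at its lowest located minimum, by 0.4 kcal/mol, which counts as about the same (this shift includes the effect of dropping the dispersion correction). For the second of these, in electronic energy in the gas phase, the change from B3LYP-D3(BJ)/def2-SVP to B3LYP/def2-SVP//B3LYP-D3(BJ)/def2-SVP moves the barrier, counted from the reactant at its lowest located minimum, by 0.6 kcal/mol, which counts as about the same.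

Three levels with other functionals and other basis sets remain. In electronic energy in the gas phase, the change from B3LYP-D3(BJ)/def2-SVP to M06-2X/def2-TZVP//B3LYP-D3(BJ)/def2-SVP raises the barrier, counted from the reactant at its lowest located minimum, by 2.9 kcal/mol. With the next name in the series, in electronic energy in the gas phase, the change from B3LYP-D3(BJ)/def2-SVP to PBE0-D3(BJ)/def2-TZVP//B3LYP-D3(BJ)/def2-SVP raises the barrier, counted from the reactant at its lowest located minimum, by 2.9 kcal/mol. For the final level, in electronic energy in the gas phase, the change from B3LYP-D3(BJ)/def2-SVP to ωB97X-D/6-311+G(d,p)//B3LYP-D3(BJ)/def2-SVP raises the barrier, counted from the reactant at its lowest located minimum, by 4.5 kcal/mol.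

As for the height of the saddle point itself, with the saddle point and the minima on both sides kept as optimised at B3LYP-D3(BJ)/def2-SVP, the barrier in electronic energy above the reactant at its lowest located minimum in the gas phase comes to 12.3 kcal/mol at B3LYP-D3(BJ)/def2-SVP, 11.9 kcal/mol at B3LYP/6-31G(d), 12.9 kcal/mol at B3LYP/def2-SVP, 15.1 kcal/mol at M06-2X/def2-TZVP, 15.1 kcal/mol at PBE0-D3(BJ)/def2-TZVP and 16.7 kcal/mol at ωB97X-D/6-311+G(d,p).

The whole step, from the ring to the diene and dinitrogen, has its own energy at each of these levels. The step comes with a reaction energy of -31.6 kcal/mol in electronic energy between the separate, relaxed molecules of the two sides at B3LYP-D3(BJ)/def2-SVP in the gas phase. The first two single points give a reaction energy of -34.0 kcal/mol in electronic energy between the separate, relaxed molecules of the two sides at B3LYP/6-31G(d)//B3LYP-D3(BJ)/def2-SVP in the gas phase and a reaction energy of -35.5 kcal/mol in electronic energy between the separate, relaxed molecules of the two sides at B3LYP/def2-SVP//B3LYP-D3(BJ)/def2-SVP in the gas phase. The remaining three levels give a reaction energy of -37.2 kcal/mol in electronic energy between the separate, relaxed molecules of the two sides at M06-2X/def2-TZVP//B3LYP-D3(BJ)/def2-SVP in the gas phase, a reaction energy of -28.1 kcal/mol in electronic energy between the separate, relaxed molecules of the two sides at PBE0-D3(BJ)/def2-TZVP//B3LYP-D3(BJ)/def2-SVP in the gas phase and a reaction energy of -32.8 kcal/mol in electronic energy between the separate, relaxed molecules of the two sides at ωB97X-D/6-311+G(d,p)//B3LYP-D3(BJ)/def2-SVP in the gas phase.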